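On seeing the two structures, the forecaster thought of a dipolar cycloaddition in which a diazo compound adds across a triple bond. The reaction as drawn is `COc1ccc([CH:7]=[N+:1]=[N-:4])cc1.Br[C:2]#[CH:3]>>COc1ccc([C@@H:7]2[N:1]=[N:4][CH:3]=[C:2]2Br)cc1`. Two bonds form, C7-C2 and N4-C3, and a five-membered ring results in which C7 carries the aryl group and a hydrogen, while bromine stays on C2. For what follows, partner A is `COc1ccc([CH:7]=[N+:1]=[N-:4])cc1`, which bears N1, N4 and C7, and partner B is `[CH:3]#[C:2]Br`, which bears C2 and C3.

The forecaster reasoned that the carbon end of the diazo unit would be its nucleophilic terminus, and that the methoxy-substituted aryl group would strengthen this character. It reasoned that bromine would draw electron density from C2, so that C7 should seek out that carbon. The unsubstituted alkyne carbon C3 was thought to be the more accessible site for N4. From these points the forecaster concluded that the carbon-carbon contact should be the tighter of the two at the saddle point, and that the nitrogen-carbon contact should remain the longer one. As to the barrier, the forecaster argued that a reactive dipole and an open alkyne should give a moderate climb, and that the aryl group would bring it down further by closing the frontier orbital gap. Finally, the forecaster judged that the exchange of pi bonds for two sigma bonds would release much heat, so that the transition state should lie early, with both contacts still distant from their final values.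

The optimised saddle point is a ring of five reacting atoms: C7, N1, N4, C3 and C2. On the carbon-carbon side it has C7-C2 at 2.28 Å at the transition state, against C7-C2 at 1.50 Å at the product end of the path. For this distance, the blind forecast of 2.22 Å for C7-C2 at the transition state came out 0.06 Å too short, which counts as a hit. The second contact appears as N4-C3 at 2.35 Å, to be set beside N4-C3 at 1.43 Å at the product end of the path. The blind forecast of 2.52 Å for N4-C3 at the transition state came out 0.17 Å too long.

Distances alone do not say how much bonding is present, and a word on definitions is needed: the bond orders are of Wiberg's kind, in the IAO basis and the charges are IAO charges, at B3LYP-D3(BJ)/def2-SVP. In these terms the bond order of C7-C2 at the transition state, 0.27, and that of N4-C3, 0.24, are about the same. Within the dipole the calculation shows a C7-N1 bond order of 1.28 at the transition state and an N1-N4 bond order of 2.29, and in the alkyne a C2-C3 bond order of 2.57. Expressed as progress, on average the two forming bonds stand at 24% of their change in bond order, and along the path the bonds change in one stage. Regarding the position of the saddle point on the path, the blind forecast that the transition state would be early holds: this is an early transition state.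

The frontier orbitals and the flow of charge can be stated next. According to the computed orbital energies, the gap from the HOMO of partner A to the LUMO of partner B at B3LYP-D3(BJ)/def2-SVP, 5.2 eV, is smaller than the gap from the HOMO of partner B to the LUMO of partner A at B3LYP-D3(BJ)/def2-SVP, 5.9 eV. At the saddle point partner A has given up 0.15 e of charge at the transition state.

Energies come last, and their convention is this: energies are given in enthalpy at PBE0-D3(BJ)/def2-TZVP//B3LYP-D3(BJ)/def2-SVP in the gas phase, unless something else is named, and a barrier is counted from the separated molecules. The overall change is a reaction energy in enthalpy between the separate, relaxed molecules of the two sides at PBE0-D3(BJ)/def2-TZVP//B3LYP-D3(BJ)/def2-SVP in the gas phase that comes to -57.5 kcal/mol. A decomposition of the climb is available in electronic energy: the 14.4 kcal/mol of electronic energy to distort partner A, the 10.7 kcal/mol of electronic energy to distort partner B and the electronic interaction energy of -15.0 kcal/mol between them add up to the barrier of 10.1 kcal/mol in electronic energy above the separated molecules at B3LYP-D3(BJ)/def2-SVP in the gas phase. The choice of medium was also probed, and going from the gas phase to the SMD (solvation model based on density) continuum model of acetonitrile at B3LYP-D3(BJ)/def2-SVP, in electronic energy, moves the barrier, counted from the separated molecules, by 0.1 kcal/mol, which counts as about the same. The choice of functional matters for the value obtained; one alternative yields a 14.0 kcal/mol barrier in enthalpy above the separated molecules at ωB97M-V/def2-TZVP//B3LYP-D3(BJ)/def2-SVP in the gas phase, another a 10.4 kcal/mol barrier in enthalpy above the separated molecules at B3LYP-D3(BJ)/def2-SVP in the gas phase. At the reference treatment adopted throughout, the cycloaddition faces an 11.8 kcal/mol barrier in enthalpy above the separated molecules at PBE0-D3(BJ)/def2-TZVP//B3LYP-D3(BJ)/def2-SVP in the gas phase. Against this value, the blind forecast of 14.0 kcal/mol for the barrier in enthalpy above the separated molecules at PBE0-D3(BJ)/def2-TZVP//B3LYP-D3(BJ)/def2-SVP in the gas phase came out 2.2 kcal/mol too high.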